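The ring of atoms in which the bonds change belongs to the saddle point of `COC[CH2:6][CH2:9][O:1][C:5](SC)=[S:2]>>COC[CH:6]=[CH2:9].CS[C:5](=[O:1])[SH:2]`: its six atoms are H6, S2, C5, O1, C9 and C6. As drawn, from left to right, this step is a Chugaev elimination.

The reactant `COC[CH2:6][CH2:9][O:1][C:5](=[S:2])SC` is a dithiocarbonate. An open chain of three carbon atoms carries a methoxy group at one end and, at the other end, the oxygen atom O1 of the dithiocarbonate unit. C9 is the methylene carbon bound to O1, and it also bears two hydrogens and the bond to C6. C6 is a methylene carbon as well: it bears H6, a second hydrogen and a methoxymethyl group. The methoxy oxygen stands two bonds away from C6. C5, the thiocarbonyl carbon, bears three groups: O1, the sulfur atom S2 and a methylthio group. In the reactant S2 is bound to C5 alone and carries no hydrogen.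

The two sides of the equation give the bond changes. H6 passes from carbon to sulfur: H6-S2 forms and H6-C6 breaks. C9-O1 breaks as well. This bond is the one link between the carbon chain and the dithiocarbonate unit, so one molecule gives two. C6-C9 rises to a double bond, O1-C5 rises to a double bond, and C5-S2 drops to a single bond.

The alkene `[CH2:9]=[CH:6]COC` holds C6 and C9 as its doubly bonded carbons. C9 is now a methylene end with its two hydrogens, and C6 keeps its methoxymethyl group and one hydrogen. The other product, `CS[C:5](=[O:1])[SH:2]`, holds C5 with O1 as its carbonyl oxygen, the methylthio group unchanged, and S2 now carrying the former H6. Neither the methoxy group nor the methylthio group has a bond among those that change: each stands as a bystander, the methoxymethyl group on C6 and the methylthio group on C5, on both sides of the equation.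

Counted from the minimum at the reactant end of the path, the energies are electronic, at B3LYP-D3(BJ)/def2-SVP in the gas phase; how far a bond has come is measured by the share made of its change in Wiberg bond order from end to end of the path. 41.4 kcal/mol is the barrier, +14.5 kcal/mol the reaction energy. The saddle point has H6-S2 at 1.78 Å (bond order 0.34), H6-C6 at 1.25 Å (bond order 0.55) and C9-O1 at 2.08 Å (bond order 0.31). There the three forming and breaking bonds have come 47% of their way on the mean; in its class, 61 steps computed alike, the median is 45% and eight of ten lie between 40% and 51%: this step lies inside that span. These steps split at their median reaction energy, +3.3 kcal/mol: the half with the lower reaction energies has its saddle points at a median of 42%, the other half at 48%: in this class the bonds have come less far at the saddle points of the steps with the lower reaction energies; this step is of the half with the higher reaction energies. Over 116 classes computed alike the classes' saddle points lie at a median of 27% in the most downhill third of the classes, by their median reaction energies (-107.7 kcal/mol to -31.9 kcal/mol), of 40% in the middle third and of 51% in the third at the uphill end (-6.0 kcal/mol to +37.8 kcal/mol); this step's class, at +3.3 kcal/mol, stands in the last third; for related steps textbooks know this direction, the more downhill the earlier the saddle point, as the Hammond postulate. In this step's class the bonds have come within 6 points of the class's median in eight of ten or more of the steps: so much to allow for on a next step of the class; less far the lower that next step's reaction energy.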